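Student: What actually has to happen for this four-membered ring to come open, and how hard is it?

How far apart is the ring bond when the system stands at the top of the path? To answer that, begin with the reaction as drawn: `O=C(C(F)(F)F)[C@H:5]1[CH:8]=[N:6][CH2:2]1>>O=C(C(F)(F)F)/[CH:5]=[CH:8]\[N:6]=[CH2:2]`.

As drawn, from left to right, this step is a four-electron ring opening of a 1-azetine.

Read the left side slowly. The reactant has a four-membered ring. Going round it, the atoms are C5, C8, N6 and C2, and the double bond of the ring lies between C8 and N6. C2 is a methylene carbon. C5 carries one hydrogen and a carbonyl group, and that carbonyl carbon bears a trifluoromethyl group.

Now the right side. The ring is gone, and an open chain runs from the carbonyl group through C5, C8 and N6 to a methylene end at C2. Compare the two drawings bond by bond. C5-C2 breaks. C5-C8 rises to a double bond. N6-C2 rises to a double bond. C8-N6 drops to a single bond. No new connection between atoms appears anywhere in the drawing, and the carbonyl group stays as it is.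

That leaves several open questions. How stretched is C5-C2 at the transition state? Do the three other bonds wait for it, or do they move along with it? Does charge gather on either end of the breaking bond?

For what comes next, charges are IAO charges and bond orders are Wiberg bond orders in the IAO basis, at B3LYP-D3(BJ)/def2-SVP.

Take the breaking bond to begin with. The optimised structures have C5-C2 at 1.58 Å at the reactant end of the path and C5-C2 at 2.15 Å at the transition state. Its electron count tells the same part of the story in another form: the transition state has C5-C2 with a bond order of 0.52, and C5-C2 has covered 47% of the way to its product bond order.

What about the three bonds that keep their atoms joined? They show C5-C8 with a bond order of 1.23, N6-C2 with a bond order of 1.33 and C8-N6 with a bond order of 1.66.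

Where does this point lie between the two ends of the step? In the calculation, the transition state is central. Does the system pause at an intermediate along the way? Here the path runs in one stage.

Next, the two ends of the breaking bond. On the carbon bearing the carbonyl group, the calculation has a charge of -0.21 e on C5 at the reactant end of the path and a charge of -0.23 e on C5 at the transition state. The methylene end shows a charge of -0.11 e on C2 at the reactant end of the path and a charge of -0.06 e on C2 at the transition state.

That brings us to your second question: how high is the climb? What follows is free energy (low modes after Grimme, 1 atm) at PBE0-D3(BJ)/def2-SVP on geometries from B3LYP-D3(BJ)/def2-SVP in the gas phase wherever nothing else is named, with each barrier counted from the reactant at its lowest located minimum. Opening the ring costs a 31.2 kcal/mol barrier in free energy (low modes after Grimme, 1 atm) above the reactant at its lowest located minimum at PBE0-D3(BJ)/def2-SVP//B3LYP-D3(BJ)/def2-SVP in the gas phase.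

And where does the step end? The open chain stands at the close of the step with a reaction energy in free energy (low modes after Grimme, 1 atm) between the separate, relaxed molecules of the two sides at PBE0-D3(BJ)/def2-SVP//B3LYP-D3(BJ)/def2-SVP in the gas phase that comes to -4.9 kcal/mol.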